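`C[CH:2](C)[O:4][CH:8](NN)[OH:5]`

The question: what barrier does this step carry in two kinds of calculation on one set of geometries, where does it stand in its class, and what allowance belongs to a next step of that class? Two methyl groups and a hydrogen sit on C2, next to O4, and a hydroxyl group, a hydrazino group and a hydrogen sit on C8, the other neighbour of O4, in the step `C[CH:2](C)[O:4][CH:8](NN)[OH:5]>>C[CH:2](C)[OH:5].NN[CH:8]=[O:4]`. Steps of two public data sets, computed anew, with the same pattern of forming, breaking and order-changing bonds between the same elements make up its class. The reactant, `C[CH:2](C)[O:4][CH:8]([OH:5])NN`, is one open-chain neutral molecule. C2 is the carbon of the isopropyl group that carries oxygen: it bears its two methyl groups, one hydrogen and O4. O4 has two carbon neighbours, C2 and C8, and carries no hydrogen. C8 bears three heteroatoms or groups of note: O4, the hydroxyl oxygen O5 with its own hydrogen, and the nitrogen of the hydrazino group, whose terminal nitrogen has two hydrogens. Beyond these, C8 has one hydrogen. The changes lie among four atoms. C2-O4 breaks, O5-C8 breaks, the new bond C2-O5 forms, and C8-O4 rises to a double bond. The hydrogen on O5 stays on O5 as drawn, and the bonds of both nitrogens stay as drawn. One molecule gives two neutral products: in `C[CH:2](C)[OH:5]`, isopropyl alcohol, C2 now bears the hydroxyl group, and in `NN[CH:8]=[O:4]`, formohydrazide, C8 now bears a carbonyl oxygen, O4. At the saddle point the reacting atoms C2, O4, C8 and O5 form a ring of four atoms. Barriers from the minimum at the reactant end of the path, in electronic energy, in the gas phase, on geometries optimised at B3LYP-D3(BJ)/def2-SVP. At B3LYP/def2-SVP this step's barrier is 64.2 kcal/mol, at B3LYP-D3(BJ)/def2-SVP 63.8 kcal/mol: a move by -0.4 kcal/mol. That move has a median of -0.7 kcal/mol in its class (112 steps computed alike) and runs from -1.5 kcal/mol to -0.1 kcal/mol in eight of ten: this step lies inside that span. For a next step of this class computed alike: add the class's median to the barrier at B3LYP/def2-SVP and allow for 0.8 kcal/mol: in eight of ten or more of these steps the sum lay that near the barrier at B3LYP-D3(BJ)/def2-SVP. On this step itself 64.2 kcal/mol with the median added gives 63.5 kcal/mol, 0.3 kcal/mol from the 63.8 kcal/mol at B3LYP-D3(BJ)/def2-SVP: within that allowance; without the median added the miss is 0.4 kcal/mol; this step is one of the 112 steps counted.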